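`CC[C:4]([CH:7]=[CH2:1])=[CH2:2].O=C[C:9](Cl)=[CH2:8]`

Six reacting atoms form the ring at the transition state: C1, C7, C4 and C2 of the diene `CC[C:4]([CH:7]=[CH2:1])=[CH2:2]`, and C8 and C9 of its partner `O=C[C:9](Cl)=[CH2:8]`. C4 carries the ethyl group, C9 carries the chlorine and the formyl group, and C1, C2 and C8 are methylene ends. On all four paths C1-C7, C4-C2 and C8-C9 each drop to a single bond, and C7-C4 rises to a double bond.

What differs, then? The choice of which end meets which. On the meta paths C1-C8 and C2-C9 form, as in `CC[C:4]([CH:7]=[CH2:1])=[CH2:2].O=C[C:9](Cl)=[CH2:8]>>CC[C:4]1=[CH:7][CH2:1][CH2:8][C@:9](Cl)(C=O)[CH2:2]1`. On the para paths C1-C9 and C2-C8 form, as in `CC[C:4]([CH:7]=[CH2:1])=[CH2:2].O=C[C:9](Cl)=[CH2:8]>>CC[C:4]1=[CH:7][CH2:1][C@@:9](Cl)(C=O)[CH2:8][CH2:2]1`. Each pairing goes by two names, exo and endo, and its two drawn products are mirror images: `CCC1=CCC[C@](Cl)(C=O)C1` for exo meta, `CCC1=CCC[C@@](Cl)(C=O)C1` for endo meta, `CCC1=CC[C@@](Cl)(C=O)CC1` for exo para and `CCC1=CC[C@](Cl)(C=O)CC1` for endo para. The configuration drawn at C9 is arbitrary, since each path gives both enantiomers. A sceptic wants three things settled. How far has each new bond come at its transition state? How high is each barrier above one common zero? Can the four barriers be told apart at all?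

Two conventions have to be fixed before any number means anything. For bonds and atoms, charges are IAO charges and bond orders are Wiberg bond orders in the IAO basis, at B3LYP-D3(BJ)/def2-SVP. For heights, unless something else is named, an energy here is an electronic energy at ωB97M-V/def2-TZVP on geometries from B3LYP-D3(BJ)/def2-SVP in the gas phase, and a barrier is counted from the separated molecules.

Take the exo meta path. How far have its two new bonds come? C1-C8 has made 48% of its change in bond order at the transition state of the exo meta path, and C2-C9 has made 20% of its change in bond order. For its height, this path has a 16.0 kcal/mol barrier in electronic energy above the separated molecules at ωB97M-V/def2-TZVP//B3LYP-D3(BJ)/def2-SVP in the gas phase on the exo meta path.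

Does swapping the ends alter that? C1-C9 has made 18% of its change in bond order at the transition state of the exo para path, and C2-C8 has made 48% of its change in bond order. The exo para path has a 15.6 kcal/mol barrier in electronic energy above the separated molecules at ωB97M-V/def2-TZVP//B3LYP-D3(BJ)/def2-SVP in the gas phase on the exo para path.

And the endo name, with the meta pairing? C1-C8 has made 50% of its change in bond order at the transition state of the endo meta path, and C2-C9 has made 17% of its change in bond order. The endo meta path has a 14.7 kcal/mol barrier in electronic energy above the separated molecules at ωB97M-V/def2-TZVP//B3LYP-D3(BJ)/def2-SVP in the gas phase on the endo meta path.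

That leaves the endo para path. C1-C9 has made 16% of its change in bond order at the transition state of the endo para path, and C2-C8 has made 47% of its change in bond order. The endo para path has a 14.1 kcal/mol barrier in electronic energy above the separated molecules at ωB97M-V/def2-TZVP//B3LYP-D3(BJ)/def2-SVP in the gas phase on the endo para path.

What of the energy of the whole reaction on each path? In rising order of the reaction energy in electronic energy between the separate, relaxed molecules of the two sides at ωB97M-V/def2-TZVP//B3LYP-D3(BJ)/def2-SVP in the gas phase: the endo meta path, -49.5 kcal/mol, and the endo para path, -49.5 kcal/mol, and the exo meta path, -49.5 kcal/mol, and the exo para path, -49.5 kcal/mol, about the same.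

Now the barriers side by side. Within the meta pairing, the barrier in electronic energy above the separated molecules at ωB97M-V/def2-TZVP//B3LYP-D3(BJ)/def2-SVP in the gas phase on the exo meta path, 16.0 kcal/mol, is higher than that on the endo meta path, 14.7 kcal/mol. Within the para pairing, from the exo para path to the endo para path the barrier in electronic energy above the separated molecules at ωB97M-V/def2-TZVP//B3LYP-D3(BJ)/def2-SVP in the gas phase goes down by 1.5 kcal/mol, from 15.6 kcal/mol to 14.1 kcal/mol. Over all four paths the calculation has a range of 1.9 kcal/mol between the lowest and the highest value of the barrier in electronic energy above the separated molecules at ωB97M-V/def2-TZVP//B3LYP-D3(BJ)/def2-SVP in the gas phase in the series.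

Can the endo para and endo meta paths be separated? The barrier in electronic energy above the separated molecules at ωB97M-V/def2-TZVP//B3LYP-D3(BJ)/def2-SVP in the gas phase of the endo para path and that of the endo meta path lie 0.6 kcal/mol apart, which counts as about the same. The endo para path and the endo meta path lie too close to name a winner.

Where along the paths do these saddle points stand? The transition state is early in all four paths. Which new bond has come further on each path? For the meta pairing, at the transition state of the exo meta path, C1-C8 is further along than C2-C9, and C1-C8 is further along than C2-C9 at the transition state of the endo meta path. For the para pairing, at the transition state of the exo para path, C1-C9 is less advanced than C2-C8, and at the transition state of the endo para path, C1-C9 is less advanced than C2-C8.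

What charges do the partner's two reacting carbons carry in the two endo transition states? On the endo meta path the calculation has a charge of -0.07 e on C9 at the transition state of the endo meta path and a charge of -0.24 e on C8. On the endo para path it has a charge of -0.08 e on C9 at the transition state of the endo para path and a charge of -0.23 e on C8.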